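`COC(=O)[C:1]#[N+:6][N-:8]C.COC[C:7]#[CH:9]`

We have to make two bonds, C1-C9 and N8-C7, in `COC(=O)[C:1]#[N+:6][N-:8]C.COC[C:7]#[CH:9]>>COC[c:7]1[n:8](C)[n:6][c:1](C(=O)OC)[cH:9]1`. Let us read the left side slowly. In one partner, C1 carries the ester group and stands in a triple bond to N6; N6 bears the formal plus charge, and its neighbour N8, which carries a methyl group, bears the formal minus charge. In the other partner, C7 carries the methoxymethyl group, C9 is the terminal carbon with its hydrogen, and a triple bond joins the two. On the right side we find a ring of five atoms: C1, N6, N8, C7 and C9 in turn. The ester group stays on C1, the methyl group on N8 and the methoxymethyl group on C7, and C9 keeps its hydrogen. N6 carries no substituent on either side. The old links C1-N6, N6-N8 and C9-C7 become edges of that ring, and the product as drawn has no formal charges.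

As drawn, from left to right, this step is a 1,3-dipolar cycloaddition of a nitrile imine to an alkyne.

We now follow the path from the reactant end to the product end, with a few questions to put along the way. Here the level is B3LYP-D3(BJ)/def2-SVP in the gas phase, energies are told in electronic energy and a barrier is measured from the complex of the two partners, save where something else is named. Bond orders are Wiberg bond orders in the IAO basis and charges are IAO charges.

Where on the path does the transition state lie? The transition state is reached at 18% of the stretch of the path in which the bonds change. The atoms to watch are C1 and C9 on one side and N8 and C7 on the other. The point at 18% of the stretch of the path in which the bonds change has an electronic energy at B3LYP-D3(BJ)/def2-SVP in the gas phase of 7.1 kcal/mol above the complex of the two partners, with 2.31 Å for C1-C9 (bond order 0.21), 2.53 Å for N8-C7 (0.14).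

How high is the climb to the transition state? It comes out as a barrier of 7.1 kcal/mol in electronic energy above the complex of the two partners at B3LYP-D3(BJ)/def2-SVP in the gas phase. Right beside it stands a barrier of 10.4 kcal/mol in electronic energy above the complex of the two partners at ωB97M-V/def2-TZVP//B3LYP-D3(BJ)/def2-SVP in the gas phase.

How much of the change in bond order has been made at the transition state? The two forming bonds have made 13% of their change in bond order at the transition state, on average: by that measure (under 40% early, over 60% late) it is early; where it lies on the way, in per cent of the stretch, is another measure.

Do C1-C9 and N8-C7 form together, or one after the other? Along the path N8-C7 lags behind C1-C9. C1-C9 reaches half of its change at 42% of the stretch of the path in which the bonds change. N8-C7 reaches half of its change at 59% of that stretch. The path runs in one stage.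

We stay with C1-C9 and N8-C7 and go to the other end of the stretch. The point at 100% of the stretch of the path in which the bonds change has an electronic energy at B3LYP-D3(BJ)/def2-SVP in the gas phase of 92.9 kcal/mol below the complex of the two partners, with 1.44 Å for C1-C9 (bond order 1.25), 1.48 Å for N8-C7 (1.15).

The path goes on beyond the point at 100% of that stretch: the energy there is still 16.8 kcal/mol above the minimum at the product end of the path. The calculation gives a -109.7 kcal/mol reaction energy in electronic energy between the minima at the two ends of the path at B3LYP-D3(BJ)/def2-SVP in the gas phase.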